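Which bonds change in the step `C[CH:5]=[N+:6]=[N-:8].CC[C:3](C)=[CH2:9]>>CC[C@@:3]1(C)[C@@H:5](C)[N:6]=[N:8][CH2:9]1`, and how high is its barrier in each setting of the calculation?

Two bonds have to be made: C5-C3 forms and N8-C9 forms. Nothing is broken outright. C5-N6 drops to a single bond, and C3-C9 drops to a single bond. N6-N8 is drawn as a double bond on both sides of the arrow.

Now the two partners. `C[CH:5]=[N+:6]=[N-:8]` is a chain of three atoms, C5, N6 and N8, with a formal positive charge on N6 and a formal negative charge on N8; C5 carries a methyl group and one hydrogen. `[CH2:9]=[C:3](C)CC` has its double bond between C3 and C9; C3 carries a methyl group and an ethyl group, and C9 is a methylene end. The two ends of the chain add across the two ends of that double bond. C5 goes to the substituted carbon C3, and N8 goes to the methylene end C9.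

The product `CC[C@:3]1(C)[CH2:9][N:8]=[N:6][C@@H:5]1C` carries no formal charges. Its ring has five members, running C3, C5, N6, N8, C9 and back to C3. C3 now bears four carbons: its methyl group, its ethyl group, C5 and C9. C5 keeps its methyl group and its hydrogen and is bonded to C3 and N6. C9 keeps its two hydrogens and stands as the ring methylene between C3 and N8. C3 and C5 are both stereocentres as drawn.

At the saddle point the reacting atoms form a ring of five atoms: C3, C5, N6, N8 and C9. How high is that saddle point?

No structure was relaxed in a solvent: each number there rests on single points at the gas-phase geometries and is set against the gas phase; energies are electronic, at B3LYP-D3(BJ)/def2-SVP, the barrier counted from the complex of the two partners; 0.5 kcal/mol or less counts as about the same.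

The calculation finds a barrier of 19.1 kcal/mol in the gas phase.

In the conductor-like model acetonitrile leaves the barrier unchanged to the tenth of a kcal/mol and toluene leaves it unchanged to the tenth of a kcal/mol: both count as about the same as in the gas phase.

In SMD acetonitrile leaves the barrier unchanged to the tenth of a kcal/mol and toluene raises it by 0.2 kcal/mol: both count as about the same as in the gas phase.

For each solvent the two continuum models, the conductor-like one and SMD, give barriers within 0.5 kcal/mol of each other.

The charges are IAO charges.

The labelled atoms are C5, N6 and N8 of the three-atom chain and C3 and C9 of the alkene; at these atoms C5-C3 forms, N8-C9 forms, C5-N6 drops to a single bond and C3-C9 drops to a single bond.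

Signs aside, the labelled atoms bear 0.32 e less charge at the transition state than at the reactant end of the path.

In every 100 steps computed alike whose labelled atoms bear over 0.10 e less charge, signs aside, at the transition state, acetonitrile in the conductor-like model lowers the barrier in 31, raises it in 33 and leaves it about the same in 36: this step belongs to the 36 with about the same barrier; in SMD acetonitrile leaves this step's barrier about the same.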